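I start with what is drawn. One partner is `N#CC[N:7]=[N+:3]=[N-:2]`. N7 carries a methylene group with a cyano group on it, N3 stands in the middle of the chain, and N2 is the open end. This azide is the same in all five members. The other partner, in the member I take up now, is `C[C:4]#[C:8]c1cccc(OC)c1`. C4 carries a methyl group. C8 carries the 3-methoxyphenyl group. C8-C4 is drawn as a triple bond.

The whole step is `N#CC[N:7]=[N+:3]=[N-:2].COc1cccc([C:8]#[C:4]C)c1>>COc1cccc(-[c:8]2[n:7](CC#N)[n:3][n:2][c:4]2C)c1`. I read two new bonds off it: N7-C8 forms and N2-C4 forms. The product ring as drawn holds five atoms: N7, N3, N2, C4 and C8. In the 3-methoxyphenyl member the reacting atoms form a ring of five atoms at the transition state.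

What changes from member to member? I fix on the group on C8, and I commit to two groups of members. In four of them a ring carbon is bonded directly to C8. In the 3-methoxyphenyl member the methoxy group sits two ring bonds away from that carbon. In the 4-acetylphenyl member, `C[C:4]#[C:8]c1ccc(C(C)=O)cc1`, the acetyl group sits three ring bonds away. In the 2-methoxyphenyl member, `C[C:4]#[C:8]c1ccccc1OC`, the methoxy group sits on the neighbouring ring carbon, one bond away. In the pentafluorophenyl member, `C[C:4]#[C:8]c1c(F)c(F)c(F)c(F)c1F`, all five remaining ring carbons bear fluorine. The fifth member stands alone: `C[C:4]#[C:8]CC(=O)OC` has a methylene group on C8, with the ester group beyond it.

What would one expect from these drawings? The forecaster reasoned that an aryl group on C8 would extend the pi system of the alkyne and lower its accepting orbital, and that every aryl member should therefore beat the aliphatic one. It reasoned that the saturated carbon in the (methoxycarbonyl)methyl member would keep the ester from conjugating, and that this member should have the highest barrier. The forecaster reasoned that the azide would attack the alkyne as a nucleophile, and that a poorer ring should give a lower barrier. It judged that the pentafluorophenyl member should be lowest. The forecaster expected that the 4-acetylphenyl member would come next and that the 3-methoxyphenyl member would sit in the middle. The forecaster thought that the 2-methoxyphenyl ring would be the richest in electrons and would stand in the way of the group arriving on N7, and that this member should be the highest of the aryl members.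

Time for energies. Unless something else is named, barriers are counted from the complex of the two partners and given in electronic energy, in the gas phase, at ωB97M-V/def2-TZVP//B3LYP-D3(BJ)/def2-SVP.

The blind forecast that the barriers would rise in the order the pentafluorophenyl member, the 4-acetylphenyl member, the 3-methoxyphenyl member, the 2-methoxyphenyl member and the (methoxycarbonyl)methyl member does not hold: in rising order of the barrier in electronic energy above the complex of the two partners at ωB97M-V/def2-TZVP//B3LYP-D3(BJ)/def2-SVP in the gas phase: the pentafluorophenyl member, 24.8 kcal/mol, and the 4-acetylphenyl member, 24.9 kcal/mol, and the (methoxycarbonyl)methyl member, 25.0 kcal/mol, and the 3-methoxyphenyl member, 25.2 kcal/mol, about the same; the 2-methoxyphenyl member, 26.7 kcal/mol.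

I take the spread next. The series spans a range of 1.9 kcal/mol between the lowest and the highest value of the barrier in electronic energy above the complex of the two partners at ωB97M-V/def2-TZVP//B3LYP-D3(BJ)/def2-SVP in the gas phase in the series.

Now I look at the far end of the path, where the ring is complete. The calculation gives a reaction energy of -66.3 kcal/mol in electronic energy between the minima at the two ends of the path at ωB97M-V/def2-TZVP//B3LYP-D3(BJ)/def2-SVP in the gas phase for the 3-methoxyphenyl member. Beside it I set a reaction energy of -65.4 kcal/mol in electronic energy between the minima at the two ends of the path at ωB97M-V/def2-TZVP//B3LYP-D3(BJ)/def2-SVP in the gas phase for the 4-acetylphenyl member. Then comes a reaction energy of -65.3 kcal/mol in electronic energy between the minima at the two ends of the path at ωB97M-V/def2-TZVP//B3LYP-D3(BJ)/def2-SVP in the gas phase for the 2-methoxyphenyl member. I also note a reaction energy of -66.9 kcal/mol in electronic energy between the minima at the two ends of the path at ωB97M-V/def2-TZVP//B3LYP-D3(BJ)/def2-SVP in the gas phase for the pentafluorophenyl member. And I have a reaction energy of -68.5 kcal/mol in electronic energy between the minima at the two ends of the path at ωB97M-V/def2-TZVP//B3LYP-D3(BJ)/def2-SVP in the gas phase for the (methoxycarbonyl)methyl member.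

I go back to the saddle points. The charges are IAO charges and the bond orders are of Wiberg's kind, in the IAO basis, at B3LYP-D3(BJ)/def2-SVP. The transition state is early in all five members.

How far has each new bond come? I go member by member, in the order I drew them. N7-C8 has covered 18% of the way to its product bond order at the transition state of the 3-methoxyphenyl member, and N2-C4 has covered 24% of the way to its product bond order. N7-C8 has covered 20% of the way to its product bond order at the transition state of the 4-acetylphenyl member, and N2-C4 has covered 24% of the way to its product bond order. N2-C4 and N7-C8 are about equally far along at the transition state of the 4-acetylphenyl member. N7-C8 has covered 17% of the way to its product bond order at the transition state of the 2-methoxyphenyl member, and N2-C4 has covered 24% of the way to its product bond order. N7-C8 has covered 19% of the way to its product bond order at the transition state of the pentafluorophenyl member, and N2-C4 has covered 24% of the way to its product bond order. N7-C8 has covered 20% of the way to its product bond order at the transition state of the (methoxycarbonyl)methyl member, and N2-C4 has covered 23% of the way to its product bond order. N2-C4 and N7-C8 are about equally far along at the transition state of the (methoxycarbonyl)methyl member.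

What is the gap across N2-C4 at these saddle points? The optimised structures have an N2-C4 distance of 2.13 Å at the transition state of the 3-methoxyphenyl member and an N2-C4 distance of 2.14 Å at the transition state of the 4-acetylphenyl member. I add an N2-C4 distance of 2.12 Å at the transition state of the 2-methoxyphenyl member, an N2-C4 distance of 2.10 Å at the transition state of the pentafluorophenyl member and an N2-C4 distance of 2.14 Å at the transition state of the (methoxycarbonyl)methyl member.

One atom remains for me to check: C8, the carbon that bears the varied group. In the computed structures I find a charge of -0.02 e on C8 at the transition state of the 3-methoxyphenyl member and a charge of -0.04 e on C8 at the transition state of the 4-acetylphenyl member. I set down a charge of -0.02 e on C8 at the transition state of the 2-methoxyphenyl member, a charge of -0.03 e on C8 at the transition state of the pentafluorophenyl member and a charge of -0.03 e on C8 at the transition state of the (methoxycarbonyl)methyl member.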